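What sits on the reacting atoms? The reaction as drawn is `C1CC[CH:9]=[N+:7]([O-:5])C1.C[C:8]#[C:3]CC#N>>C[C:8]1=[C:3](CC#N)[O:5][N:7]2CCCC[C@@H:9]21`. In the six-membered ring of `[O-:5][N+:7]1=[CH:9]CCCC1`, C9 carries one hydrogen and is double-bonded to N7. N7 bears a formal positive charge and O5, which bears a formal negative charge. In `C[C:8]#[C:3]CC#N`, a triple bond joins C8, which carries a methyl group, to C3, which carries a cyanomethyl group.

Which bonds change? Two new bonds form, C9-C8 and O5-C3. C8-C3 drops to a double bond, and C9-N7 drops to a single bond. The product holds a new ring of five atoms, fused to the six-membered ring.

The step drawn here, read from left to right, is a 1,3-dipolar cycloaddition of a nitrone to an alkyne.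

What might one expect from these structures? The forecaster reasoned that the cyano group could only withdraw weakly by induction, and that the alkyne would count as unactivated. It reasoned that the cyclic nitrone should be fairly reactive, while the linear alkyne should pay a bending cost. The forecaster concluded that the barrier should be that of a plain alkyne. The forecaster reasoned that two sigma bonds replacing two pi bonds would make the step exothermic. It also thought that the carbon-carbon double bond left in the ring would add to that gain.

How high is the barrier? The setting, unless another is named: electronic energy, ωB97M-V/def2-TZVP//B3LYP-D3(BJ)/def2-SVP, the gas phase, with a barrier measured from the separated molecules. The calculation places the saddle point at a barrier of 8.7 kcal/mol in electronic energy above the separated molecules at ωB97M-V/def2-TZVP//B3LYP-D3(BJ)/def2-SVP in the gas phase. The blind forecast of 17.0 kcal/mol for the barrier in electronic energy above the separated molecules at ωB97M-V/def2-TZVP//B3LYP-D3(BJ)/def2-SVP in the gas phase lies 8.3 kcal/mol over the calculated value.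

What happens to this number from one kind of energy to the next? The first correction brings a barrier of 10.2 kcal/mol in electronic energy with zero-point energy above the separated molecules at ωB97M-V/def2-TZVP//B3LYP-D3(BJ)/def2-SVP in the gas phase. The next kind gives a barrier of 9.5 kcal/mol in enthalpy above the separated molecules at ωB97M-V/def2-TZVP//B3LYP-D3(BJ)/def2-SVP in the gas phase. Then comes a barrier of 23.8 kcal/mol in free energy (harmonic, 1 atm) above the separated molecules at ωB97M-V/def2-TZVP//B3LYP-D3(BJ)/def2-SVP in the gas phase.

The treatment of low modes after Grimme places each vibration's entropy between that of a harmonic oscillator and that of a free rotor, closer to the rotor the softer the vibration, while zero-point energy and enthalpy stay harmonic. This treatment yields a barrier of 24.2 kcal/mol in free energy (low modes after Grimme, 1 atm) above the separated molecules at ωB97M-V/def2-TZVP//B3LYP-D3(BJ)/def2-SVP in the gas phase.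

The standard state comes next. The harmonic treatment now gives a barrier of 21.9 kcal/mol in free energy (harmonic, 1 M) above the separated molecules at ωB97M-V/def2-TZVP//B3LYP-D3(BJ)/def2-SVP in the gas phase. The treatment after Grimme gives a barrier of 22.3 kcal/mol in free energy (low modes after Grimme, 1 M) above the separated molecules at ωB97M-V/def2-TZVP//B3LYP-D3(BJ)/def2-SVP in the gas phase.

From where is the climb counted? All of these values start at the separated molecules. The other starting point is the complex of the two partners, and from there the calculation has a barrier of 20.0 kcal/mol in electronic energy above the complex of the two partners at ωB97M-V/def2-TZVP//B3LYP-D3(BJ)/def2-SVP in the gas phase.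

Where does the step lead? The path ends with a reaction energy of -39.9 kcal/mol in electronic energy between the minima at the two ends of the path at ωB97M-V/def2-TZVP//B3LYP-D3(BJ)/def2-SVP in the gas phase. The geometry level has a reaction energy of -35.4 kcal/mol in electronic energy between the minima at the two ends of the path at B3LYP-D3(BJ)/def2-SVP in the gas phase. The two sides show a reaction energy of -51.1 kcal/mol in electronic energy between the separate, relaxed molecules of the two sides at ωB97M-V/def2-TZVP//B3LYP-D3(BJ)/def2-SVP in the gas phase. The blind forecast of -40.0 kcal/mol for the reaction energy in electronic energy between the separate, relaxed molecules of the two sides at ωB97M-V/def2-TZVP//B3LYP-D3(BJ)/def2-SVP in the gas phase lies 11.1 kcal/mol over the calculated value.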